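In the sulfine `CCC/[C:1](C)=[S+:9]/[O-:5]`, C1 carries a propyl group and a methyl group and stands double-bonded to S9, and S9 carries O5. As drawn, S9 bears a formal plus charge and O5 a formal minus charge. C1 has no hydrogen on it, and each of its two alkyl groups is joined to it through a carbon atom.

The alkyne `FC(F)(F)OC[C:6]#[CH:4]` has two different ends. C4 is the terminal carbon and carries one hydrogen. C6 is the internal carbon and carries a methylene group, whose oxygen in turn bears the trifluoromethyl group.

What do these two molecules become? The product is `CCC[C@:1]1(C)[S:9][O:5][C:6](COC(F)(F)F)=[CH:4]1`. Its ring holds five atoms, running C1, S9, O5, C6, C4 and back to C1. The three-atom chain of the sulfine has added across the two alkyne carbons, so this is a cycloaddition.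

Which end of the alkyne goes where? C1 is bonded to C4, the carbon with the hydrogen. O5 is bonded to C6, the carbon with the methylene group. The trifluoromethoxymethyl side chain therefore stands on the ring carbon next to O5, and C4 keeps its hydrogen as the alkene carbon next to C1.

What becomes of C1 and of the formal charges? C1 now carries four different groups: the propyl group, the methyl group, S9 and C4. It is a stereocentre, drawn with one configuration. S9 has single bonds to C1 and O5, and neither S9 nor O5 bears a formal charge in the product.

How do the reacting atoms stand at the top of the path? At the saddle point of this step they form a ring of five atoms.

Each number in a solvent rests on single points at the gas-phase geometries, in electronic energy at B3LYP-D3(BJ)/def2-SVP, and is set against the gas phase; the barrier is counted from the complex of the two partners; up to 0.5 kcal/mol counts as about the same.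

The calculation finds a barrier of 19.0 kcal/mol in the gas phase for this step.

With the conductor-like model, acetonitrile raises the barrier by 1.4 kcal/mol; toluene raises it by 0.7 kcal/mol.

With SMD, acetonitrile raises the barrier by 1.0 kcal/mol; toluene raises it by 0.5 kcal/mol: the second counts as about the same as in the gas phase.

Which of the two continuum models is used, the conductor-like one or SMD, moves the barrier by no more than 0.5 kcal/mol for either solvent.

Charges are IAO charges.

The labelled atoms are C1, S9 and O5 of the sulfine and C4 and C6 of the alkyne: C1-C4 and O5-C6 form there, C1-S9 drops to a single bond and C4-C6 drops to a double bond.

The labelled atoms bear 0.36 e less charge, whatever its sign, at the transition state than at the reactant end of the path.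

Of every 100 steps computed alike whose labelled atoms bear over 0.10 e less charge, signs aside, at the transition state, acetonitrile in the conductor-like model lowers the barrier in 31, leaves it about the same in 35 and raises it in 34: this step is one of the 34 with the higher barrier; in SMD acetonitrile raises this step's barrier. Oxidised sulfur needs a larger basis than def2-SVP. This step's gas-phase barrier is better taken from ωB97M-V/def2-TZVP, which on the same geometries gives 26.7 kcal/mol.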